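Which bonds have to be made and broken here, and between which named atoms? You read them from the reaction as drawn: `CS[C:9](=[S:3])[O:1][C@H:8](C(C)(C)C)[CH2:2][N+](=O)[O-]>>CS[C:9]([SH:3])=[O:1].CC(C)(C)/[CH:8]=[CH:2]/[N+](=O)[O-]`. The step drawn here, read from left to right, is a Chugaev elimination.

Start on the left, with `CS[C:9](=[S:3])[O:1][C@@H:8]([CH2:2][N+](=O)[O-])C(C)(C)C`. What does C9 carry? A methylthio group, a double bond to S3 and a single bond to O1. O1 links C9 to C8, and C8 bears a tert-butyl group, one hydrogen and C2. And what sits on C2? A nitro group and two hydrogens, and H2 is one of those two.

On the right you have two molecules. The first, `CS[C:9](=[O:1])[SH:3]`, holds C9, O1, S3 and H2. The second, `CC(C)(C)/[CH:8]=[CH:2]/[N+](=O)[O-]`, holds C8 and C2, with the tert-butyl group and the nitro group drawn trans across their alkene.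

Now the answer to your opening question. H2-S3 is the one new bond, H2-C2 is lost as H2 passes from C2 to S3, and C8-O1 breaks. What becomes of the bonds between those atoms? C2-C8 rises to a double bond, O1-C9 rises to a double bond, and C9-S3 drops to a single bond. At the transition state the reacting atoms form a ring of six atoms: H2, S3, C9, O1, C8 and C2.

By reaction energy is meant the difference between the separate, relaxed molecules of the two sides; the geometries come from B3LYP-D3(BJ)/def2-SVP and stay the same at both levels; electronic energies in the gas phase are used throughout. At B3LYP/def2-SVP this step's reaction energy is 4.8 kcal/mol; at B3LYP-D3(BJ)/def2-SVP it is 14.8 kcal/mol; that is a shift of +10.0 kcal/mol. For this class (148 counted steps), the median shift is +7.6 kcal/mol, with eight of ten between +5.4 kcal/mol and +10.0 kcal/mol; among those counted, this step lies at the upper end of that span. For a further step in this class, add 7.6 kcal/mol to the value at B3LYP/def2-SVP, and the result estimates its reaction energy at B3LYP-D3(BJ)/def2-SVP, usually to within 2.4 kcal/mol, as far as that span reaches from the median; it is the shift's spread that the margin measures: how near either level comes to the true value is another matter. On this step: 4.8 kcal/mol plus 7.6 kcal/mol gives 12.4 kcal/mol; at B3LYP-D3(BJ)/def2-SVP the calculation gives 14.8 kcal/mol; 2.4 kcal/mol apart, inside the margin.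

How often such an estimate holds was counted on some computed cases of the class; for further cases it may hold less often.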